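What did the forecaster have in front of it? The two drawn molecules, the list of bonds that change, the method and the medium. It had no energy, no length and no bond order from the calculation.

The structures themselves say this. In `CC(C)=[C:4]=[O:3].N/[CH:1]=[N:5]/[H]>>CC(C)=[CH:4][OH:3].N[C:1]#[N:5]` two hydrogen atoms change owners. C4-H1 forms and O3-H5 forms, while C1-H1 breaks and N5-H5 breaks. To fix the names, partner A is `[H]/[N:5]=[CH:1]/N`, which bears C1, N5, H5 and H1, and partner B is `CC(C)=[C:4]=[O:3]`, which bears O3 and C4. The reacting atoms form a ring of six atoms at the transition state.

How high did the forecaster think the climb would be? The forecaster reasoned that the ketene carbon C4 is electrophilic and that O3 takes up a hydrogen readily. It reasoned that the two methyl groups would make the addition at C4 a little costlier. The forecaster thought the amino group on C1 would weaken C1-H1, and it judged H5 to be the easy hydrogen to lose. The forecaster expected the breaking of the carbon-bound hydrogen's bond to be the demanding part of the step, and from that it guessed its barrier.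

What did it picture for the geometry? The forecaster reasoned that O3 is a good acceptor for H5 and that N5-H5 is the weaker of the two bonds to be broken. N5-H5 should therefore be clearly stretched and O3-H5 already rather short. Overall the forecaster expected a central transition state.

Now to the optimised saddle point, beginning with the hydrogen that travels from nitrogen to oxygen. Its starting point is an N5-H5 distance of 1.02 Å at the reactant end of the path. The saddle point shows an N5-H5 distance of 1.16 Å at the transition state. On that bond, the forecast of 1.30 Å for N5-H5 was 0.14 Å too long, which counts as a hit.

Where is H5 relative to the oxygen? The optimised structure has an O3-H5 distance of 1.35 Å, and the path ends with an O3-H5 distance of 0.98 Å at the product end of the path. The blind forecast of 1.20 Å for O3-H5 at the transition state was 0.15 Å too short, which counts as a hit.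

The other hydrogen, H1, is found with a C1-H1 distance of 1.45 Å and a C4-H1 distance of 1.26 Å.

How far have the four bonds come? A word on conventions is needed here: charges are IAO charges and bond orders are Wiberg bond orders in the IAO basis. For the carbon-bound hydrogen, C1-H1 stands at 62% of its change in bond order at the transition state, and C4-H1 stands at 60% of its change in bond order. For the nitrogen-bound hydrogen, N5-H5 stands at 40% of its change in bond order, and O3-H5 stands at 38% of its change in bond order. Over the set, on average the four forming and breaking bonds stand at 50% of their change in bond order. As to the position of the saddle point, the blind forecast that the transition state would be central holds: this is a central transition state.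

What does it cost to bring the two molecules into these shapes? For the energies, energies are given in electronic energy at B3LYP-D3(BJ)/def2-SVP in the gas phase, unless something else is named, and a barrier is counted from the complex of the two partners. The analysis of the saddle point finds 46.3 kcal/mol of electronic energy to distort partner A into its transition-state shape at B3LYP-D3(BJ)/def2-SVP in the gas phase. The ketene side needs 26.1 kcal/mol of electronic energy to distort partner B into its transition-state shape at B3LYP-D3(BJ)/def2-SVP in the gas phase. Against these stands an electronic interaction energy of -42.6 kcal/mol between the two distorted partners at the transition state at B3LYP-D3(BJ)/def2-SVP in the gas phase.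

How high, then, is the climb? The calculation gives a barrier in electronic energy above the complex of the two partners at B3LYP-D3(BJ)/def2-SVP in the gas phase that comes to 36.0 kcal/mol. Against this number, the blind forecast of 29.0 kcal/mol for the barrier in electronic energy above the complex of the two partners at B3LYP-D3(BJ)/def2-SVP in the gas phase was 7.0 kcal/mol too low. With the geometries unchanged, a better level, ωB97M-V/def2-TZVP, gives this step a barrier of 44.7 kcal/mol.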